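The forecaster thought first of the bridging carbonyl carbon. I write the step down as drawn: `COC(=O)[C:5]1=[C:1](OC)[C@@H:3]2CC[C@H:2]1[C:4]2=[O:7]>>COC(=O)[C:5]1=[CH:2]CC[CH:3]=[C:1]1OC.[C-:4]#[O+:7]`. As drawn, from left to right, this step is a cheletropic loss of carbon monoxide from a cyclic ketone to a diene.

I read the atoms one at a time. C4 carries O7 and is tied to the two bridgeheads, C2 and C3. Each bridgehead carries one hydrogen. A two-carbon chain also joins C2 and C3. The ring double bond runs between C1 and C5. C1 bears the methoxy group and is joined to C3. C5 bears the ester group and is joined to C2. Two bonds break: C3-C4 and C2-C4. C3-C1 rises to a double bond. C5-C2 rises to a double bond. C1-C5 drops to a single bond. The product keeps a six-membered ring with a diene in it. C4 leaves with O7 as carbon monoxide, and C4-O7 rises to a triple bond.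

Now I follow the forecaster's reasoning. The forecaster pictured both bonds to C4 being cut in a single concerted event. It argued that the methoxy group and the ester group across one alkene should lower the barrier. The forecaster expected the same pair to make the cleavage unsymmetrical. If one bond ran ahead, its bridgehead would take on electron-poor character. The forecaster thought that this character should sit best on C3, in the mistaken belief that C1 next to it would offer the methoxy oxygen as a donor; in fact that oxygen could donate through the ring double bond to an electron-poor C2, but not to C3. The forecaster concluded that C3-C4 would be clearly longer than C2-C4. The ester side was expected to lag. It reasoned that a stable small molecule was leaving. The forecaster judged that both bonds would already be stretched at the saddle point. It judged the transition state central. It also guessed a single figure for the barrier.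

I write those down and turn to the calculation. What does the saddle point look like? The calculation gives one with a single imaginary frequency of 500i cm-1. The path runs in one stage.

How long is each breaking bond there? I take C3-C4 now. The optimised structure has C3-C4 at 1.55 Å at the reactant end of the path. Then comes C3-C4 at 2.26 Å at the transition state. The forecast of 2.28 Å for C3-C4 is 0.02 Å longer than the calculated value and counts as a hit.

The ester side is next. There I find C2-C4 at 1.54 Å at the reactant end of the path. Then comes C2-C4 at 2.00 Å at the transition state. On this distance, the forecast of 2.05 Å for C2-C4 is 0.05 Å longer than the calculated value and counts as a hit. C3-C4 at the transition state, 2.26 Å, is longer than C2-C4, 2.00 Å.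

I fix my scale: bond orders are Wiberg bond orders in the IAO basis and charges are IAO charges, at B3LYP-D3(BJ)/def2-SVP. For the two breaking bonds I find C3-C4 with a bond order of 0.31 at the transition state and C2-C4 with a bond order of 0.45. What is happening in the ring meanwhile? The ring carries C3-C1 with a bond order of 1.39, C5-C2 with a bond order of 1.32 and C1-C5 with a bond order of 1.25. The departing unit has C4-O7 with a bond order of 2.25. I check its carbon and find C4 with a charge of 0.40 e at the reactant end of the path, then C4 with a charge of 0.19 e at the transition state.

How far have the two bonds gone? C3-C4 has covered 66% of the way to its product bond order. C2-C4 has covered 52% of the way to its product bond order. The two breaking bonds have made 59% of their change in bond order on average, with a synchronicity of 0.88 at the transition state. The blind forecast that the transition state would be central holds: this is a central transition state.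

I need energies from here on. Energies are given in electronic energy at ωB97M-V/def2-TZVP//B3LYP-D3(BJ)/def2-SVP in the gas phase, unless something else is named, and a barrier is counted from the minimum at the reactant end of the path. The step as a whole carries a reaction energy of 6.3 kcal/mol in electronic energy between the minima at the two ends of the path at ωB97M-V/def2-TZVP//B3LYP-D3(BJ)/def2-SVP in the gas phase.

Does the medium move the climb? Going from the gas phase to the SMD (solvation model based on density) continuum model of acetonitrile at B3LYP-D3(BJ)/def2-SVP, in electronic energy, moves the barrier, counted from the reactant at its lowest located minimum, by 0.9 kcal/mol, which counts as about the same. Going from the gas phase to the SMD (solvation model based on density) continuum model of toluene at B3LYP-D3(BJ)/def2-SVP, in electronic energy, raises the barrier, counted from the reactant at its lowest located minimum, by 1.2 kcal/mol.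

How high is the climb itself? With the saddle point and the minima on both sides kept as optimised at B3LYP-D3(BJ)/def2-SVP, the barrier in electronic energy above the minimum at the reactant end of the path in the gas phase comes to 35.8 kcal/mol at B3LYP-D3(BJ)/def2-SVP, 42.7 kcal/mol at PBE0-D3(BJ)/def2-SVP, 40.3 kcal/mol at PBE0-D3(BJ)/def2-TZVP, 43.7 kcal/mol at ωB97X-D/def2-SVP and 38.7 kcal/mol at ωB97M-V/def2-TZVP. The blind forecast of 25.0 kcal/mol for the barrier in electronic energy above the minimum at the reactant end of the path at ωB97M-V/def2-TZVP//B3LYP-D3(BJ)/def2-SVP in the gas phase lies 13.7 kcal/mol under the calculated value.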